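Notes to self on this one. Reactant end of the path: no bond has started to change yet, and there are two separate molecules. One is `[CH:5]#[N+:1][CH2-:2]`, three heavy atoms in a row, C5, N1, C2. The other is `c1ccc(CC[C:8]#[CH:4])cc1`, an open chain with a triple bond at one end and a phenyl ring at the other. The step as drawn is `[CH:5]#[N+:1][CH2-:2].c1ccc(CC[C:8]#[CH:4])cc1>>c1ccc(CC[C:8]2=[CH:4][CH:5]=[N:1][CH2:2]2)cc1`. As drawn, from left to right, this step is a 1,3-dipolar cycloaddition of a nitrile ylide to an alkyne.

Go through the partners atom by atom. In the ylide, N1 carries the formal plus charge and C2 the formal minus charge. N1 is triply bonded to C5 and singly bonded to C2. C5 bears one hydrogen and C2 bears two, and no other group sits on either end of the ylide. In the alkyne, C4 and C8 are the two triply bonded carbons. C4 is the terminal carbon and bears one hydrogen. C8 bears the side chain: two methylene groups in a row, then the phenyl ring. So the phenyl ring stands two carbons away from C8, and a methylene group is the direct neighbour of C8.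

Now the bonds. Two new bonds are drawn, and each joins one end of the ylide to one carbon of the alkyne. C5-C4 forms, between the two carbons that bear one hydrogen each. C2-C8 forms, between the carbon with two hydrogens and the carbon with the side chain. Nothing is drawn as breaking. C4-C8 is drawn triple on the left and double on the right. The bond from N1 to C5 is likewise drawn triple on the left and double on the right, and N1-C2 is drawn single on both sides.

The product is `[CH:5]1=[N:1][CH2:2][C:8](CCc2ccccc2)=[CH:4]1`. It holds a five-membered ring with one nitrogen in it. Going round that ring: C8, C4, C5, N1, C2, and back to C8. The double bonds sit between C8 and C4 and between C5 and N1. The formal charges are gone, and C2 is now a ring methylene group between N1 and C8. The side chain stays on C8, with its phenyl ring drawn the same on both sides.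

Counted from the complex of the two partners, the energies are electronic, at B3LYP-D3(BJ)/def2-SVP in the gas phase; how far a bond has come is measured by the share made of its change in Wiberg bond order from end to end of the path. 12.6 kcal/mol up to the saddle point, -86.7 kcal/mol from end to end of the path. The saddle point in numbers: C5-C4 2.42 Å (bond order 0.24) and C2-C8 2.46 Å (bond order 0.21). On the mean the two forming bonds have come 21% of their way at the saddle point; the 207 steps of its class computed alike show a median of 19%, eight of ten between 16% and 20%: this step lies at the upper edge of that span, within a point of its end. Up to a reaction energy of -86.8 kcal/mol, their median, these steps make up the more downhill half, with saddle points at a median of 18%; the other half at 19%: within a point of each other: in this class the two halves do not part; this step is of the less downhill half. The 167 classes computed alike, cut in three by their median reaction energies: in the most downhill third (-107.9 kcal/mol to -35.0 kcal/mol) the classes' saddle points lie at a median of 26%, in the middle third at 39%, in the third at the uphill end (-7.8 kcal/mol to +38.4 kcal/mol) at 51%; this step's class, at -86.8 kcal/mol, is of the first third; for related steps textbooks know this direction, the more downhill the earlier the saddle point, as the Hammond postulate. A next step of this step's class has 3 points to allow for around the class's median: eight of ten or more of its steps keep within that.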